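The bonds to make and break go by their atom labels in `C/[C:4](=N/[C:2](C)=[CH:3]/C)[O:5]N>>C[C:4]1=N[C:2]1(C)[CH:3](C)[O:5]N`. Sorted by what happens to the bonds, this step stands with steps that start from one molecule, from a public data set, recomputed alike, in which likewise a carbon-carbon bond forms, a carbon-oxygen bond forms, a carbon-oxygen bond breaks and a carbon-carbon double bond becomes a single bond. For the class it counts which bonds change and which of them share an atom, nothing else in the molecule; no member has more than 10 non-hydrogen atoms.

C4-C2 forms, C3-O5 forms, C4-O5 breaks, and C2-C3 drops to a single bond. The reactant is an open chain whose core runs C4, nitrogen, C2, C3, with one double bond from C4 to that nitrogen and another from C2 to C3. The nitrogen carries no hydrogen and is joined to C2 by a single bond. C4 bears a methyl group and O5, and O5 in turn carries an amino group. C2 bears a methyl group; C3 bears a methyl group and one hydrogen. O5 leaves C4 for C3 and takes its amino group with it. C4 and C2 are both bonded to the same nitrogen, so the new C4-C2 bond closes a ring. In the product that ring has three members, two carbons and one nitrogen. C4 now bears its methyl group, C2 and a double bond to the ring nitrogen. C2 bears its methyl group, the ring nitrogen, C4 and C3. C3, outside the ring, bears a methyl group, one hydrogen and O5 with its amino group.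

Electronic energies in the gas phase, barriers from the minimum at the reactant end of the path; both levels on geometries from B3LYP-D3(BJ)/def2-SVP. This step's barrier is 82.4 kcal/mol at B3LYP-D3(BJ)/def2-SVP and 84.3 kcal/mol at ωB97M-V/def2-TZVP: it moves by +1.9 kcal/mol. In its class, 125 steps computed alike, the same change comes to +0.1 kcal/mol in the median and to between -1.9 kcal/mol and +3.1 kcal/mol in eight of ten: this step lies inside that span. The class's median move is small, +0.1 kcal/mol, so it is the allowance that counts; the barrier at ωB97M-V/def2-TZVP of a next step computed alike is estimated by its barrier at B3LYP-D3(BJ)/def2-SVP with the class's median added, give or take 3.0 kcal/mol: in the class itself that held for eight of ten or more of the steps. This step's own two misses: 1.9 kcal/mol with nothing added, 1.8 kcal/mol with the median added (82.5 kcal/mol against 84.3 kcal/mol); the second is within the allowance. This step is itself among the 125 steps counted.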